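Let us begin with what the forecaster could see, and what stayed hidden from it. It had the two drawn molecules, the product, the list of bonds that change, and the kind of number wanted. It had no energy, no distance and no bond order from any calculation. We put the same structures on the board: `Clc1cccc([N:2]=[N+:9]=[N-:8])c1.C[C:7]1=[CH:1]C1>>C[C@@:7]12C[C@@H:1]1[N:2](c1cccc(Cl)c1)[N:9]=[N:8]2`. To fix the names, partner A is `[N-:8]=[N+:9]=[N:2]c1cccc(Cl)c1`, which bears N2, N8 and N9, and partner B is `C[C:7]1=[CH:1]C1`, which bears C1 and C7. In partner A three nitrogens stand in a row, N2 carries the chlorophenyl ring, N9 is the middle one with the formal positive charge, and N8 is the terminal one with the formal negative charge. Partner B is a ring of three carbons with a double bond in it; C7 carries the methyl group and C1 carries a hydrogen. In the product N2-C1 forms and N8-C7 forms, so a new ring of five atoms is closed onto the small carbon ring.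

From that alone the forecaster reasoned that both new bonds would be made in one act of cycloaddition. It expected the opening of the double bond in the three-membered ring to release much energy, and it expected that release to pull the transition state toward the reactant side. The barrier should then be low for a cycloaddition, in the forecaster's view. On the two bonds, the forecaster argued that the aryl-bearing nitrogen would be the nucleophilic end of the three-nitrogen unit, and that the carbon without a substituent would be the easier one to reach. It therefore expected N2-C1 to be the tighter contact at the saddle point. The bond to the methyl-bearing carbon should trail and be the longer one, the forecaster thought. Both distances were expected to be long.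

Now we walk through the calculation, geometry first. As to the course of the path, the path has a single stage, and the reacting atoms form a ring of five atoms at the saddle point, which carries a single imaginary frequency of 363i cm-1. We look at the contact of the aryl-bearing nitrogen with the hydrogen-bearing carbon, where the optimised saddle point has an N2-C1 distance of 2.27 Å at the transition state. The forecast of 2.15 Å for N2-C1 was 0.12 Å too short, which counts as a hit. The other contact joins the terminal nitrogen to the methyl-bearing carbon, and here we find an N8-C7 distance of 2.23 Å. For this second distance, the forecast of 2.35 Å for N8-C7 was 0.12 Å too long, which counts as a hit. Set side by side, N8-C7 at the transition state, 2.23 Å, is shorter than N2-C1, 2.27 Å. For scale, the finished ring shows an N2-C1 distance of 1.43 Å at the product end of the path and an N8-C7 distance of 1.45 Å.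

How far have the bonds come at that point? A word on the bookkeeping: the bond orders are of Wiberg's kind, in the IAO basis and the charges are IAO charges, at B3LYP-D3(BJ)/def2-SVP. For the two new bonds, the bond order of N2-C1 at the transition state, 0.24, and that of N8-C7, 0.26, are about the same. Averaged, on average the two forming bonds stand at 25% of their change in bond order at the transition state, and the analysis assigns a synchronicity of 0.96 at the transition state. The old multiple bonds are still there to see, with C1-C7 with a bond order of 1.59 at the transition state and N8-N9 with a bond order of 2.14. On where the saddle point lies along the path, the blind forecast that the transition state would be early holds: the saddle point is early.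

Next we ask what the climb costs, and for that we need a convention: unless something else is named, an energy here is an electronic energy at ωB97M-V/def2-TZVP on geometries from B3LYP-D3(BJ)/def2-SVP in the gas phase, and a barrier is counted from the separated molecules. We can split the cost between the two molecules. Bending the three nitrogens out of their resting shape is one item and deforming the small ring is the other, and the electronic distortion energy of partner B at B3LYP-D3(BJ)/def2-SVP in the gas phase, 6.2 kcal/mol, is smaller than that of partner A, 16.0 kcal/mol. Against these stands an electronic interaction energy of -12.1 kcal/mol between the two distorted partners at the transition state at B3LYP-D3(BJ)/def2-SVP in the gas phase. The medium is quickly dealt with: going from the gas phase to the SMD (solvation model based on density) continuum model of toluene at B3LYP-D3(BJ)/def2-SVP, in electronic energy, moves the barrier, counted from the separated molecules, by 0.1 kcal/mol, which counts as about the same. The whole step ends with a reaction energy of -56.0 kcal/mol in electronic energy between the separate, relaxed molecules of the two sides at ωB97M-V/def2-TZVP//B3LYP-D3(BJ)/def2-SVP in the gas phase. That leaves the height of the saddle point itself, which the calculation puts at a 15.7 kcal/mol barrier in electronic energy above the separated molecules at ωB97M-V/def2-TZVP//B3LYP-D3(BJ)/def2-SVP in the gas phase. Against that number, the blind forecast of 13.0 kcal/mol for the barrier in electronic energy above the separated molecules at ωB97M-V/def2-TZVP//B3LYP-D3(BJ)/def2-SVP in the gas phase was 2.7 kcal/mol too low.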